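Start with what sits on the reacting atoms in this drawing: `C[c:9]1[n:7][n:6][cH:11][n:8][n:2]1.c1csc([C:5]#[CH:4])c1>>C[C@:9]12[N:7]=[N:6][C@H:11]([N:8]=[N:2]1)[C:5](c1cccs1)=[CH:4]2`. As drawn, from left to right, this step is a Diels-Alder reaction of an azine with an alkyne. What do you have on the left? One molecule, `C[c:9]1[n:7][n:6][cH:11][n:8][n:2]1`, is a six-membered ring of four nitrogen atoms and two carbon atoms, and those carbons, C9 and C11, stand opposite each other. What sits on them? C9 carries a methyl group, C11 a hydrogen. The other molecule, `[CH:4]#[C:5]c1cccs1`, is an alkyne with a triple bond between C5 and C4. C5 carries a thiophene ring, attached through the ring carbon next to sulfur, and C4, the terminal carbon, carries a hydrogen. And on the right? The product, `C[C@:9]12[CH:4]=[C:5](c3cccs3)[C@H:11]([N:6]=[N:7]1)[N:8]=[N:2]2`, is one bicyclic molecule with C9 and C11 as bridgeheads, joined by three bridges of two atoms each: N7 and N6, N2 and N8, C5 and C4. Which bonds are new? C9-C4 forms, linking the methyl-bearing carbon to the alkyne's hydrogen-bearing carbon, and C11-C5 forms, linking the hydrogen-bearing ring carbon to the carbon with the thiophene ring. Which are gone? As drawn, no bond breaks. In the six-membered ring, C9-N2, C9-N7, N8-C11 and N6-C11 each drop to a single bond, while N2-N8 and N7-N6 each rise to a double bond. C4-C5 drops to a double bond. Everything here is at B3LYP-D3(BJ)/def2-SVP in the gas phase, the geometries and harmonic frequencies too; the class is one in which two molecules become one; both reaction energies are differences between the separate, relaxed molecules of the two sides, product side less reactant side. A correction of +3.4 kcal/mol leads from this step's reaction energy of -40.4 kcal/mol in electronic energy to -37.0 kcal/mol with zero-point energy. The correction is a change in zero-point energy, the energy that every vibration keeps even at absolute zero: one molecule made from two has more vibrations than the two had together. Across all classes, over 30,156 computed steps in which two molecules become one (none larger than 28 non-hydrogen atoms), the median of the corrections is +4.5 kcal/mol and four in five fall between +3.4 kcal/mol and +5.6 kcal/mol; without a class to go by, the rule by the count of molecules gives the estimate: the electronic reaction energy plus 4.5 kcal/mol, with a margin of 1.1 kcal/mol. That margin comes from the classes counted, most of them cycloadditions, and holds less often outside them. +3.5 kcal/mol is the median correction of 182 counted steps of this one class; four in five of them lie from +3.0 kcal/mol to +3.9 kcal/mol; this step lies inside that range. To estimate the reaction energy with zero-point energy of a further step of this class, add 3.5 kcal/mol to its electronic reaction energy and allow a margin of 0.5 kcal/mol, and at least four in five of the counted corrections lie that near the median; both margins are on the correction between the two kinds of energy, neither on the level's own error. For this step the count of molecules alone leads to -35.9 kcal/mol, the calculation to -37.0 kcal/mol: a gap of 1.1 kcal/mol, inside the count's margin of 1.1 kcal/mol. The class's rule yields -40.4 kcal/mol plus 3.5 kcal/mol, that is -36.9 kcal/mol, and leaves 0.1 kcal/mol to the computed -37.0 kcal/mol: inside the class's margin of 0.5 kcal/mol; here the class's rule comes nearer.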